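`N[O:3][C:9](=[O:4])[CH:6]=[CH2:1]`

Four atoms make up the ring in which the bonds change at the saddle point: C1, C6, C9 and O3. Before any number is asked for, it pays to read what those atoms do in the drawn structures. The reactant is `N[O:3][C:9](=[O:4])[CH:6]=[CH2:1]`. Here O3 carries the amino group and is bonded to the carbonyl carbon C9, which also holds O4 and the vinyl carbon C6; C1 is the methylene end of the chain. The product is `N[O:3][CH2:1][CH:6]=[C:9]=[O:4]`. Now O3, still with its nitrogen, sits on C1.

What has to happen for that? C1-O3 forms. C9-O3 breaks. C6-C1 drops to a single bond, and C9-C6 rises to a double bond. The aminooxy group has moved from one end of a chain of three carbons to the other, and C9 is left with two double bonds, one to C6 and one to O4.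

The saddle point and the minima on both sides of it were optimised at B3LYP-D3(BJ)/def2-SVP. Every other level treated below is a single point on those structures. That leaves several things open. How high is the climb at the level that found the geometries? Which number comes out when the dispersion term is left off, and which at the two levels with the other basis set? How much of the climb remains stored in the product?

A convention is needed before any of this can be read: energies are given in electronic energy at B3LYP-D3(BJ)/def2-SVP in the gas phase, unless something else is named, and a barrier is counted from the minimum at the reactant end of the path.

The starting value for the step is a barrier in electronic energy above the minimum at the reactant end of the path at B3LYP-D3(BJ)/def2-SVP in the gas phase that comes to 59.3 kcal/mol. Leaving off the dispersion term, the calculation finds a barrier in electronic energy above the minimum at the reactant end of the path at B3LYP/def2-SVP//B3LYP-D3(BJ)/def2-SVP in the gas phase that comes to 59.7 kcal/mol. Next in the row of levels stands a barrier in electronic energy above the minimum at the reactant end of the path at M06-2X/def2-TZVP//B3LYP-D3(BJ)/def2-SVP in the gas phase that comes to 64.5 kcal/mol. The fourth value is a barrier in electronic energy above the minimum at the reactant end of the path at ωB97M-V/def2-TZVP//B3LYP-D3(BJ)/def2-SVP in the gas phase that comes to 61.9 kcal/mol.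

What of the product end? The optimised minima are separated by a reaction energy of 21.9 kcal/mol in electronic energy between the minima at the two ends of the path at B3LYP-D3(BJ)/def2-SVP in the gas phase. With the dispersion term removed, the step shows a reaction energy of 21.6 kcal/mol in electronic energy between the minima at the two ends of the path at B3LYP/def2-SVP//B3LYP-D3(BJ)/def2-SVP in the gas phase. Then comes a reaction energy of 19.6 kcal/mol in electronic energy between the minima at the two ends of the path at M06-2X/def2-TZVP//B3LYP-D3(BJ)/def2-SVP in the gas phase. The row closes with a reaction energy of 20.5 kcal/mol in electronic energy between the minima at the two ends of the path at ωB97M-V/def2-TZVP//B3LYP-D3(BJ)/def2-SVP in the gas phase.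

How far does the barrier move against the geometry's own level? As for dispersion, at B3LYP-D3(BJ)/def2-SVP, in electronic energy, the D3(BJ) dispersion term moves the barrier, counted from the minimum at the reactant end of the path, by 0.4 kcal/mol, which counts as about the same. For the third level in the row, going from B3LYP-D3(BJ)/def2-SVP to M06-2X/def2-TZVP//B3LYP-D3(BJ)/def2-SVP, in electronic energy in the gas phase, raises the barrier, counted from the minimum at the reactant end of the path, by 5.2 kcal/mol. For the fourth, going from B3LYP-D3(BJ)/def2-SVP to ωB97M-V/def2-TZVP//B3LYP-D3(BJ)/def2-SVP, in electronic energy in the gas phase, raises the barrier, counted from the minimum at the reactant end of the path, by 2.6 kcal/mol.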